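Where on its path does the saddle point of this step lie, `C[c:3]1[n:2][cH:1][cH:10][n:11][n:6]1.C[C:9](C)=[CH2:4]>>C[C@:3]12[N:2]=[CH:1][C@H:10]([N:11]=[N:6]1)[CH2:4][C:9]2(C)C`, and how does that stand among steps of its kind?

Let us begin with the bonds that have to be made: C3-C9 and C10-C4 form in the same step, and those two are the new bonds. None of the bonds drawn on the left is lost outright; the seven others that take part change their order. As drawn, from left to right, this step is a Diels-Alder reaction of an azine with an alkene.

Take the azine slowly. It is a six-membered ring of three nitrogen atoms and three carbon atoms, and if you walk around it you pass C3, N2, C1, C10, N11 and N6 and come back to C3. The alkene is isobutene, with C9 doubly bonded to C4.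

Now look at what each of the four bond-making atoms carries. C3 bears a methyl group and stands between two ring nitrogens, N2 and N6. C10 bears a hydrogen and has the ring nitrogen N11 on one side and the ring carbon C1, which also bears a hydrogen, on the other. C9 bears two methyl groups, while C4 is the methylene end of the alkene, with two hydrogens. The new bond C3-C9 therefore joins the methyl-bearing ring carbon to the carbon with the two methyl groups, and the new bond C10-C4 joins the ring carbon that bears a hydrogen to the methylene end.

Next, follow the order changes through the ring. C3-N2, C3-N6, C1-C10 and N11-C10 each drop to a single bond. N2-C1 rises to a double bond, and so does N6-N11. In the alkene, C9-C4 drops to a single bond.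

Draw the product and you find a bicyclic molecule with C3 and C10 as its bridgeheads. Three bridges of two atoms each link them: N2 and C1 with their double bond, N6 and N11 with theirs, and the saturated pair C9 and C4. C3 now carries its methyl group, N2, N6 and C9, and the neighbouring C9 carries its two methyl groups, C3 and C4.

How far a bond has come means the share that it has made of its change in Wiberg bond order between the path's two ends; energies are electronic, at B3LYP-D3(BJ)/def2-SVP, in the gas phase, counted from the complex of the two partners. The barrier comes to 24.6 kcal/mol, the reaction energy to -5.2 kcal/mol. At the saddle point C3-C9 measures 2.34 Å (bond order 0.30) and C10-C4 measures 2.00 Å (bond order 0.48). At the saddle point the two forming bonds have come 42% of their way on the mean; its class, 210 steps computed alike, has a median of 42%, with eight of ten from 39% to 44%: this step lies inside that span. These steps split at their median reaction energy, -7.0 kcal/mol: the more downhill half has its saddle points at a median of 41%, the other half at 43%: in this class the bonds have come less far at the saddle points of the more downhill steps; this step is of the less downhill half. Three classes computed alike, in the order of their median reaction energies, each with that median and with the median of how far the bonds have come at its saddle points: 166 steps of the kind an intramolecular Diels-Alder reaction: -36.3 kcal/mol, 35%; 90 steps of the kind a [3,3]-sigmatropic rearrangement of an allylic imidate to an amide (the Overman type): -19.1 kcal/mol, 45%; this step's own class, 210 steps: -7.0 kcal/mol, 42%. B3LYP-D3(BJ)/def2-SVP puts this step's reaction energy too high: on the same geometries ωB97M-V/def2-TZVP gives -11.2 kcal/mol. At ωB97M-V/def2-TZVP the median reaction energy for this step's class would be about -13 kcal/mol in place of -7.0 kcal/mol.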